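Let us begin with what is on the board: `CCC[C@:8]1(c2ccccc2)[CH2:6][C:7](=O)[O:1]1>>CCC[C:8](c1ccccc1)=[CH2:6].O=[C:7]=[O:1]`. C8 carries a phenyl group and a propyl chain, and it is also bonded to the ring oxygen O1 and to the methylene carbon C6. Next to C6 stands C7, the carbonyl carbon, and C7 is bonded to O1, which completes a four-membered ring. As drawn, from left to right, this step is a loss of carbon dioxide from a beta-lactone ([2+2] cycloreversion to an alkene). Reading the drawing, two bonds break, C6-C7 and C8-O1. C6-C8 rises to a double bond in the alkene, and O1-C7 rises to a double bond in carbon dioxide.

Two questions stand open for us. How high is the barrier on this path, and how far does that number differ from level to level? We optimise the saddle point and the minima on both sides at B3LYP-D3(BJ)/def2-SVP, and every other level we take up today is a single point on those geometries. The level is B3LYP-D3(BJ)/def2-SVP in the gas phase and the energies are given in electronic energy, unless something else is named; a barrier is counted from the reactant at its lowest located minimum.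

We start with the level that found the structures. The passage from the ring to the two products carries a barrier of 31.4 kcal/mol in electronic energy above the reactant at its lowest located minimum at B3LYP-D3(BJ)/def2-SVP in the gas phase. Beside it we write a reaction energy of -7.6 kcal/mol in electronic energy between the separate, relaxed molecules of the two sides at B3LYP-D3(BJ)/def2-SVP in the gas phase.

What does B3LYP/6-31G(d) make of those structures? On those geometries we obtain a barrier of 31.0 kcal/mol in electronic energy above the reactant at its lowest located minimum at B3LYP/6-31G(d)//B3LYP-D3(BJ)/def2-SVP in the gas phase. For the drawn step we now write a reaction energy of -9.7 kcal/mol in electronic energy between the separate, relaxed molecules of the two sides at B3LYP/6-31G(d)//B3LYP-D3(BJ)/def2-SVP in the gas phase. In electronic energy in the gas phase, the change from B3LYP-D3(BJ)/def2-SVP to B3LYP/6-31G(d)//B3LYP-D3(BJ)/def2-SVP moves the barrier, counted from the reactant at its lowest located minimum, by 0.4 kcal/mol, which counts as about the same.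

Now we keep the basis set of the geometry's own level and ask what PBE0-D3(BJ)/def2-SVP assigns to the saddle point. On the board goes a barrier of 37.1 kcal/mol in electronic energy above the reactant at its lowest located minimum at PBE0-D3(BJ)/def2-SVP//B3LYP-D3(BJ)/def2-SVP in the gas phase. The drawn step comes with a reaction energy of -0.7 kcal/mol in electronic energy between the separate, relaxed molecules of the two sides at PBE0-D3(BJ)/def2-SVP//B3LYP-D3(BJ)/def2-SVP in the gas phase. In electronic energy in the gas phase, the change from B3LYP-D3(BJ)/def2-SVP to PBE0-D3(BJ)/def2-SVP//B3LYP-D3(BJ)/def2-SVP raises the barrier, counted from the reactant at its lowest located minimum, by 5.7 kcal/mol.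

How does the step look at M06-2X/6-311+G(d,p)? On the same geometries we arrive at a barrier of 37.8 kcal/mol in electronic energy above the reactant at its lowest located minimum at M06-2X/6-311+G(d,p)//B3LYP-D3(BJ)/def2-SVP in the gas phase. Under it we write a reaction energy of -7.5 kcal/mol in electronic energy between the separate, relaxed molecules of the two sides at M06-2X/6-311+G(d,p)//B3LYP-D3(BJ)/def2-SVP in the gas phase. In electronic energy in the gas phase, the change from B3LYP-D3(BJ)/def2-SVP to M06-2X/6-311+G(d,p)//B3LYP-D3(BJ)/def2-SVP raises the barrier, counted from the reactant at its lowest located minimum, by 6.4 kcal/mol.

We close the round with ωB97M-V/def2-TZVP, again on the structures we began with. What stands on the board for the saddle point? The calculation has a barrier of 38.0 kcal/mol in electronic energy above the reactant at its lowest located minimum at ωB97M-V/def2-TZVP//B3LYP-D3(BJ)/def2-SVP in the gas phase. Next to that entry goes a reaction energy of -6.4 kcal/mol in electronic energy between the separate, relaxed molecules of the two sides at ωB97M-V/def2-TZVP//B3LYP-D3(BJ)/def2-SVP in the gas phase. In electronic energy in the gas phase, the change from B3LYP-D3(BJ)/def2-SVP to ωB97M-V/def2-TZVP//B3LYP-D3(BJ)/def2-SVP raises the barrier, counted from the reactant at its lowest located minimum, by 6.6 kcal/mol.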